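`C[C:8]#[N+:9][N-:6]c1ccccc1.Cl[C:7]#[CH:3]`

A methyl group sits on C8 and a phenyl ring on N6, with N9 between them and triply bonded to C8. N9 carries a formal positive charge and N6 a formal negative one. In the smaller molecule a chlorine sits on C7 and a hydrogen on C3, and these two carbons share a triple bond. The reaction as drawn is `C[C:8]#[N+:9][N-:6]c1ccccc1.Cl[C:7]#[CH:3]>>C[c:8]1[n:9][n:6](-c2ccccc2)[cH:3][c:7]1Cl`.

The step drawn here, read from left to right, is a 1,3-dipolar cycloaddition of a nitrile imine to an alkyne.

Which bonds are new? The bond C8-C7 forms and the bond N6-C3 forms. The product carries a five-membered ring of three carbons and two nitrogens.

How high should the barrier be, and how much energy should the step release? The forecaster reasoned that C8 would be the nucleophilic end of the dipole. It reasoned that the chlorine would polarize the triple bond and leave the larger coefficient on C3. The natural match would then join C8 to C3. The forecaster judged the drawn pairing of C8 with C7 to be the less favoured one, since the methyl group and the chlorine would approach each other. It expected a barrier raised by this orientation. The forecaster reasoned that turning pi bonds of both partners into two new bonds of a ring would release a great deal of energy.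

How high is the barrier in the calculation? The scale comes first: here the level is ωB97M-V/def2-TZVP//B3LYP-D3(BJ)/def2-SVP in the gas phase, energies are told in electronic energy and a barrier is measured from the separated molecules, save where something else is named. The calculation finds a 7.2 kcal/mol barrier in electronic energy above the separated molecules at ωB97M-V/def2-TZVP//B3LYP-D3(BJ)/def2-SVP in the gas phase. The blind forecast of 14.0 kcal/mol for the barrier in electronic energy above the separated molecules at ωB97M-V/def2-TZVP//B3LYP-D3(BJ)/def2-SVP in the gas phase turned out 6.8 kcal/mol too high.

What happens when the same structures go to other levels? One set of structures, the saddle point and the minima on both sides as optimised at B3LYP-D3(BJ)/def2-SVP, gives a barrier in electronic energy above the separated molecules in the gas phase of 3.9 kcal/mol at B3LYP-D3(BJ)/def2-SVP, 8.7 kcal/mol at B3LYP/6-31G(d), 7.4 kcal/mol at ωB97X-D/6-311+G(d,p), 9.4 kcal/mol at ωB97X-D/def2-TZVP and 7.2 kcal/mol at ωB97M-V/def2-TZVP.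

Each of these can be set against the level that made the geometries. One comparison runs as follows: from B3LYP-D3(BJ)/def2-SVP to B3LYP/6-31G(d)//B3LYP-D3(BJ)/def2-SVP the barrier, counted from the separated molecules, rises by 4.8 kcal/mol; both barriers are in electronic energy in the gas phase. From the same starting point, from B3LYP-D3(BJ)/def2-SVP to ωB97X-D/6-311+G(d,p)//B3LYP-D3(BJ)/def2-SVP the barrier, counted from the separated molecules, rises by 3.5 kcal/mol; both barriers are in electronic energy in the gas phase. Finally, from B3LYP-D3(BJ)/def2-SVP to ωB97X-D/def2-TZVP//B3LYP-D3(BJ)/def2-SVP the barrier, counted from the separated molecules, rises by 5.5 kcal/mol; both barriers are in electronic energy in the gas phase.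

What does a surrounding continuum do to the barrier? Going from the gas phase to a conductor-like polarizable continuum model of acetonitrile at B3LYP-D3(BJ)/def2-SVP, in electronic energy, raises the barrier, counted from the separated molecules, by 1.6 kcal/mol; going from the gas phase to the SMD (solvation model based on density) continuum model of acetonitrile at B3LYP-D3(BJ)/def2-SVP, in electronic energy, moves the barrier, counted from the separated molecules, by 0.9 kcal/mol: the two values count as about the same. The other solvent comes next: going from the gas phase to a conductor-like polarizable continuum model of toluene at B3LYP-D3(BJ)/def2-SVP, in electronic energy, moves the barrier, counted from the separated molecules, by 0.9 kcal/mol: the two values count as about the same; going from the gas phase to the SMD (solvation model based on density) continuum model of toluene at B3LYP-D3(BJ)/def2-SVP, in electronic energy, moves the barrier, counted from the separated molecules, by 0.5 kcal/mol: the two values count as about the same.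

Where does the step lead? The step ends in a reaction energy that comes to -110.1 kcal/mol in electronic energy between the minima at the two ends of the path at ωB97M-V/def2-TZVP//B3LYP-D3(BJ)/def2-SVP in the gas phase. The path also has a reaction energy that comes to -106.0 kcal/mol in electronic energy between the minima at the two ends of the path at B3LYP-D3(BJ)/def2-SVP in the gas phase. The molecules show a reaction energy that comes to -115.0 kcal/mol in electronic energy between the separate, relaxed molecules of the two sides at ωB97M-V/def2-TZVP//B3LYP-D3(BJ)/def2-SVP in the gas phase. The blind forecast of -72.0 kcal/mol for the reaction energy in electronic energy between the separate, relaxed molecules of the two sides at ωB97M-V/def2-TZVP//B3LYP-D3(BJ)/def2-SVP in the gas phase turned out 43.0 kcal/mol too high.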